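In `C1CC[CH:4]=[N+:5]([O-:3])C1.C[C:7]#[C:9]c1ccco1>>C[C:7]1=[C:9](c2ccco2)[C@H:4]2CCCC[N:5]2[O:3]1` two bonds have to be made, C4-C9 and O3-C7. None is drawn as breaking. C4-N5, double on the left, drops to a single bond, and C9-C7, triple on the left, stands double on the right. On the left, C4 and N5 belong to a six-membered ring; N5 carries the formal positive charge and O3, bonded to it, the formal negative charge. The furan ring sits on C9 and the methyl group on C7, and both stay there. On the right, C4, C9, C7, O3 and N5 make up a five-membered ring, and it shares C4-N5 with the six-membered ring. As drawn, from left to right, this step is a 1,3-dipolar cycloaddition of a nitrone to an alkyne.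

At the saddle point of this step the reacting atoms form a ring of five atoms. That saddle point and the minima on both sides were optimised at B3LYP-D3(BJ)/def2-SVP, and every other level named here is a single point on those geometries. How far does the barrier differ from level to level, and in which direction at each one? What is the reaction energy at each level? Here the level is B3LYP-D3(BJ)/def2-SVP in the gas phase, energies are told in electronic energy and a barrier is measured from the separated molecules, save where something else is named.

The levels come one functional after another, and within a functional one basis set after another. For the first single point, in electronic energy in the gas phase, the change from B3LYP-D3(BJ)/def2-SVP to B3LYP/6-31G(d)//B3LYP-D3(BJ)/def2-SVP raises the barrier, counted from the separated molecules, by 8.6 kcal/mol. For the second, in electronic energy in the gas phase, the change from B3LYP-D3(BJ)/def2-SVP to B3LYP-D3(BJ)/def2-TZVP//B3LYP-D3(BJ)/def2-SVP raises the barrier, counted from the separated molecules, by 5.3 kcal/mol. For the third, in electronic energy in the gas phase, the change from B3LYP-D3(BJ)/def2-SVP to PBE0-D3(BJ)/def2-SVP//B3LYP-D3(BJ)/def2-SVP moves the barrier, counted from the separated molecules, by 0.9 kcal/mol: the two values count as about the same. For the fourth, in electronic energy in the gas phase, the change from B3LYP-D3(BJ)/def2-SVP to PBE0-D3(BJ)/def2-TZVP//B3LYP-D3(BJ)/def2-SVP raises the barrier, counted from the separated molecules, by 3.7 kcal/mol.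

The barriers themselves now come in the same order, starting from the geometry's own level. There the calculation has a barrier that comes to 8.0 kcal/mol above the separated molecules, in electronic energy at B3LYP-D3(BJ)/def2-SVP in the gas phase. The first single point carries a barrier that comes to 16.6 kcal/mol above the separated molecules, in electronic energy at B3LYP/6-31G(d)//B3LYP-D3(BJ)/def2-SVP in the gas phase. The second has a barrier that comes to 13.3 kcal/mol above the separated molecules, in electronic energy at B3LYP-D3(BJ)/def2-TZVP//B3LYP-D3(BJ)/def2-SVP in the gas phase. The third has a barrier that comes to 7.1 kcal/mol above the separated molecules, in electronic energy at PBE0-D3(BJ)/def2-SVP//B3LYP-D3(BJ)/def2-SVP in the gas phase. The fourth has a barrier that comes to 11.7 kcal/mol above the separated molecules, in electronic energy at PBE0-D3(BJ)/def2-TZVP//B3LYP-D3(BJ)/def2-SVP in the gas phase.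

Now the end points of the path: `[O-][N+]1=CCCCC1` and `CC#Cc1ccco1` on one side, `CC1=C(c2ccco2)[C@H]2CCCCN2O1` on the other. The geometry's own level has a reaction energy of -51.3 kcal/mol between the separate, relaxed molecules of the two sides, in electronic energy at B3LYP-D3(BJ)/def2-SVP in the gas phase. The first single point carries a reaction energy of -42.8 kcal/mol between the separate, relaxed molecules of the two sides, in electronic energy at B3LYP/6-31G(d)//B3LYP-D3(BJ)/def2-SVP in the gas phase. The second has a reaction energy of -42.7 kcal/mol between the separate, relaxed molecules of the two sides, in electronic energy at B3LYP-D3(BJ)/def2-TZVP//B3LYP-D3(BJ)/def2-SVP in the gas phase. The third has a reaction energy of -58.3 kcal/mol between the separate, relaxed molecules of the two sides, in electronic energy at PBE0-D3(BJ)/def2-SVP//B3LYP-D3(BJ)/def2-SVP in the gas phase. The fourth has a reaction energy of -51.4 kcal/mol between the separate, relaxed molecules of the two sides, in electronic energy at PBE0-D3(BJ)/def2-TZVP//B3LYP-D3(BJ)/def2-SVP in the gas phase.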